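Let's put it on the board: `C1CC1[N+:2](=[CH2:5])[O-:8].Brc1ccc([C:1]#[CH:3])cc1>>Brc1ccc([C:1]2=[CH:3][CH2:5][N:2](C3CC3)[O:8]2)cc1`. We read the left side first. The molecule `[CH2:5]=[N+:2]([O-:8])C1CC1` has a bare methylene end at C5, with the oxygen O8 and a cyclopropyl ring both on N2. Its partner `[CH:3]#[C:1]c1ccc(Br)cc1` has a hydrogen on C3 and the 4-bromophenyl ring on C1. Across the arrow we see that C5-C3 forms, O8-C1 forms, C1-C3 drops from a triple to a double bond, and C5-N2 drops to a single bond. A ring of five atoms closes.

Now we make our one change: the partner becomes `[CH:3]#[C:1]c1c(F)c(F)c(F)c(F)c1F`, with a pentafluorophenyl ring on C1. That ring sits directly on an atom that gains a bond, and the five fluorines sit out on the ring itself.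

From the structures, the forecaster reasoned that five fluorines would withdraw density from the ring. It expected the empty orbital of the alkyne to fall in energy, and the triple bond would then be a much better acceptor toward the dipole. That should narrow the controlling orbital gap. The forecaster expected the pentafluorophenyl member to have the lower barrier, and it guessed a size for the gap.

Unless something else is named, an energy here is an electronic energy at ωB97M-V/def2-TZVP on geometries from B3LYP-D3(BJ)/def2-SVP in the gas phase and a barrier is counted from the separated molecules. The blind forecast that the pentafluorophenyl member would have the lower barrier holds: the barrier in electronic energy above the separated molecules at ωB97M-V/def2-TZVP//B3LYP-D3(BJ)/def2-SVP in the gas phase for the pentafluorophenyl member, 11.5 kcal/mol, is lower than that for the 4-bromophenyl member, 12.8 kcal/mol. On the size of the gap, the blind forecast of 2.5 kcal/mol for the gap by which the pentafluorophenyl member would lie below the other, both barriers taken in electronic energy above the separated molecules at ωB97M-V/def2-TZVP//B3LYP-D3(BJ)/def2-SVP in the gas phase, came out 1.2 kcal/mol too large, which counts as a hit. Going from one member to the other, the barrier in electronic energy above the separated molecules at ωB97M-V/def2-TZVP//B3LYP-D3(BJ)/def2-SVP in the gas phase of the 4-bromophenyl member lies 1.3 kcal/mol above that of the pentafluorophenyl member.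

Now we look at the two saddle points, bond by bond. By bond order is meant the Wiberg bond order in the IAO basis, at B3LYP-D3(BJ)/def2-SVP. The new group stands on C1. The bond to ask about next is O8-C1. The optimised structures have O8-C1 at 2.33 Å at the transition state of the 4-bromophenyl member and O8-C1 at 2.36 Å at the transition state of the pentafluorophenyl member. Then we move to the terminal carbon, where the calculation has C5-C3 at 2.07 Å at the transition state of the 4-bromophenyl member and C5-C3 at 2.04 Å at the transition state of the pentafluorophenyl member.

Which bond has come further in each member? C5-C3 is further along than O8-C1 at the transition state of the 4-bromophenyl member, and at the transition state of the pentafluorophenyl member, C5-C3 is further along than O8-C1. Along the path as a whole, the transition state is early in both members. The two members are about the same in the mean share of their change in bond order that the two forming bonds have made and the synchronicity, all at the transition state.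

Where does the step end? With the ring closed, the reaction energy in electronic energy between the separate, relaxed molecules of the two sides at ωB97M-V/def2-TZVP//B3LYP-D3(BJ)/def2-SVP in the gas phase for the pentafluorophenyl member, -51.1 kcal/mol, is higher than that for the 4-bromophenyl member, -52.5 kcal/mol. And we add a second pair of barriers to the board: the barrier in electronic energy above the separated molecules at B3LYP-D3(BJ)/def2-SVP in the gas phase for the 4-bromophenyl member, 6.8 kcal/mol, is higher than that for the pentafluorophenyl member, 4.5 kcal/mol.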